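A: On seeing `C/[CH:1]=[C:5](\O)[C:6](=O)[C:2]#N` beside `C[C@@H:1]1[C:6](=O)[C@@:5]1(O)[C:2]#N`, the forecaster thought of a shift of the cyano group coupled to a ring closure. The forecaster pictured the enol carbon C1 attacking the carbonyl carbon C6, and it reasoned that this push would expel the cyano carbon C2 from C6 toward C5.

B: Let me read the drawing for myself. C6-C1 forms and C5-C2 forms, while C6-C2 breaks. The product has a ring of three carbons, C1, C5 and C6, with the hydroxyl group and the cyano group both on C5. What did the forecaster make of the energetics?

A: The forecaster reasoned that the small ring and the lost conjugation between enol and ketone would make the step costly. The forecaster concluded that the transition state should therefore sit late, with the ring nearly closed. An uncatalysed break of a carbon-carbon single bond was expected to add to the cost.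

B: And the migrating carbon?

A: The forecaster pictured C2 bridging C6 and C5 through the pi system of the cyano group. It expected a fairly symmetric bridge, with the breaking bond stretched beyond a normal single bond, and it thought that the forming bond would be slightly longer than the breaking one.

B: Then on to the optimised saddle point, geometry first. Where does C2 sit relative to C5?

A: The reacting atoms C1, C5, C6 and C2 make up a ring of four atoms there, and the saddle point has C5-C2 measuring 1.92 Å at the transition state. On that distance: the forecast of 2.05 Å for C5-C2 is 0.13 Å longer than the calculated value and counts as a hit.

B: For reference, the path finishes with C5-C2 measuring 1.45 Å at the product end of the path. What about the bond that C2 is leaving?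

A: It starts out as C6-C2 measuring 1.47 Å at the reactant end of the path, and the saddle point shows C6-C2 measuring 1.66 Å at the transition state. The forecast of 1.90 Å for C6-C2 is 0.24 Å longer than the calculated value.

B: And the ring-closing contact?

A: In the computed geometry, C6-C1 at the transition state, 1.65 Å, and C6-C2, 1.66 Å, are about the same.

B: Lengths alone do not tell me how far each bond has come. Which measure do you use?

A: A note on definitions: the charges are IAO charges and the bond orders are of Wiberg's kind, in the IAO basis, at B3LYP-D3(BJ)/def2-SVP. By that measure, C6-C1 has made 70% of its change in bond order at the transition state, whereas C5-C2 has made 35% of its change in bond order.

B: And the breaking bond?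

A: C6-C2 has made 38% of its change in bond order. As for the sequence, along the path C6-C1 changes before C5-C2, and along the path C6-C2 lags behind C6-C1.

B: Does the path pause anywhere between these events?

A: The path runs in one stage. The calculation also assigns a synchronicity of 0.76 at the transition state.

B: Where along the way does that put the saddle point overall?

A: On average the three forming and breaking bonds stand at 48% of their change in bond order at the transition state. Concerning its position, the blind forecast that the transition state would be late does not hold: the saddle point is central.

B: Now the energies. State your convention before any value.

A: Here it is: barriers are counted from the minimum at the reactant end of the path; unless something else is named they are given in electronic energy, in the gas phase, at M06-2X/def2-TZVP//B3LYP-D3(BJ)/def2-SVP. The two ends of the path are separated by a reaction energy in electronic energy between the minima at the two ends of the path at M06-2X/def2-TZVP//B3LYP-D3(BJ)/def2-SVP in the gas phase that comes to 29.9 kcal/mol.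

B: How high is the climb, and does the choice of functional matter?

A: Two other treatments come before the reference one. One of them yields a 96.0 kcal/mol barrier in electronic energy above the minimum at the reactant end of the path at B3LYP-D3(BJ)/def2-SVP in the gas phase. Another yields a 94.1 kcal/mol barrier in electronic energy above the minimum at the reactant end of the path at ωB97M-V/def2-TZVP//B3LYP-D3(BJ)/def2-SVP in the gas phase. The reference treatment returns a 93.9 kcal/mol barrier in electronic energy above the minimum at the reactant end of the path at M06-2X/def2-TZVP//B3LYP-D3(BJ)/def2-SVP in the gas phase.

B: And against that value?

A: The blind forecast of 57.0 kcal/mol for the barrier in electronic energy above the minimum at the reactant end of the path at M06-2X/def2-TZVP//B3LYP-D3(BJ)/def2-SVP in the gas phase lies 36.9 kcal/mol under the calculated value.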